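Every bond of this molecule stays in place on both sides of the step, and both ring systems keep their atoms and their substituents: the benzene ring with its methoxy, cyano and difluorophenyl groups, and the isoquinoline with its sulfonamide group.

`c1conc1NS(=O)(=O)c1c[cH:4][c:9]2[c:7]([n:8]ccc2c1)-[c:1]1[c:3]([O:2]C)cc(c([cH:6]1)C#N)-c1cc(F)cc(F)c1`

The moving part is the bond C1-C7, which joins the benzene ring to the isoquinoline. OrbMol v2 (a neural network potential) supplied the energies and coordinates. An answer begins at this bond, where each ring system brings its own flanking atoms. The motion is the passage of two linked aromatic rings through a common plane. Around C1-C7, C3 bears a methoxy group, C6 bears a hydrogen, C9 belongs to a fused ring and N8 is bare. In the flat form C3 lines up with N8, and C6 with C9.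

The forecaster looked only at the drawing and reasoned from the groups around C1-C7. The forecaster judged that the rings at the start sat well twisted, with H6 against H4 preventing flattening and the methoxy group pushing on N8, and took the cyano, difluorophenyl and sulfonamide groups to be too remote to count for much. Passing through the flat form, the forecaster reasoned, cost first the peri clash between H6 and H4, the main term, as in a phenylnaphthalene, though eased by splaying of the exocyclic bond. The second cost was the electrostatic repulsion between the lone pairs of O2 and N8, held at close range, partly relieved by the methyl of the methoxy group staying in plane and pointing away from N8, and by the inter-ring bond bending toward the open side. Conjugation across the bond in the flat form was taken to return a little energy. Adding these terms, the forecaster settled on a moderate barrier, well below the cost of the other passage with the methoxy group against the peri hydrogen.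

The calculation then traced the path from the start through the saddle point to the end, and the same labels serve at every point along it. The angle between the two ring planes goes from about 55° at the start to 13° at the saddle and to about 70° at the end. For the twist at the start the guess stood at 63°, about 8° too wide. The dihedral angle C3-C1-C7-C9 measures 164° at the transition state. At the transition state, where C3 meets N8, O2···N8 is down to 2.52 Å. On the edge where C6 faces C9, the closest contact at the saddle point is H6···H4 at 1.65 Å. At the saddle point C1-C7 stands at 1.51 Å; it is 1.49 Å at the start and 1.49 Å at the end. The angle C1-C7-C9 goes from 121° at the start to 126° in the transition state and to 120° at the end. The potential approximates ωB97M-V with def2-TZVPD. The energy profile along the same path comes next. Counting starts at the starting form, in gas-phase electronic energy. The path over the saddle point carries a barrier of 18.8 kcal/mol, against 17.0 kcal/mol for the reverse step. The barrier rests on one starting conformer. Counted from the start, the final form is 1.8 kcal/mol higher. On the barrier the forecaster said 9.5 kcal/mol, which is 9.3 kcal/mol too low. The passage with C3 facing C9 was not computed.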